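The question is which bonds change, and between which labelled atoms, in the step `N#Cc1cccc([C:8]2=[C:9](Cl)[C@H:6]3CC[C@@H:7]2[C:3]3=[O:5])c1>>N#Cc1cccc([C:8]2=[CH:7]CC[CH:6]=[C:9]2Cl)c1.[C-:3]#[O+:5]`.

The ketone carbon C3 is bonded to O5, C6 and C7. C6 and C7 each carry one hydrogen and one ring methylene group, and these two methylene carbons are bonded to each other. C6 is also bonded to C9, which bears chlorine. C7 is also bonded to C8, which bears a phenyl ring with a cyano group meta to the point of attachment. C8 and C9 are joined by the ring double bond.

The step drawn here, read from left to right, is a cheletropic loss of carbon monoxide from a cyclic ketone to a diene.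

The reactant `N#Cc1cccc([C:8]2=[C:9](Cl)[C@H:6]3CC[C@@H:7]2[C:3]3=[O:5])c1` is a bicycle of seven ring carbons with C6 and C7 as its bridgeheads, and C3 is its one-atom bridge. Two bonds break, C6-C3 and C7-C3, and both end at C3. C3 and O5 leave as carbon monoxide, `[C-:3]#[O+:5]`, drawn with a negative charge on C3 and a positive charge on O5. C3-O5 is drawn double in the ketone and triple in this product. The diene `N#Cc1cccc([C:8]2=[CH:7]CC[CH:6]=[C:9]2Cl)c1` has a six-membered ring. In that ring C6-C9 rises to a double bond, C8-C7 rises to a double bond, and C9-C8 drops to a single bond. No pair of atoms that stands unbonded in the reactant is bonded in the products.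

Every barrier is taken from the reactant at its lowest located minimum; the barriers told here are electronic energies, all at B3LYP-D3(BJ)/def2-SVP; the structures are the gas-phase ones throughout, and a solvent model is laid on them in single-point calculations. For this step the calculation gives a barrier of 37.4 kcal/mol in a conductor-like polarizable continuum model of acetonitrile and of 38.5 kcal/mol in the SMD (solvation model based on density) continuum model of acetonitrile: the change of model shifts the barrier by +1.1 kcal/mol. With 453 steps of this class counted, the barrier shifts by a median of +1.3 kcal/mol, in eight of ten steps by +1.0 kcal/mol to +2.1 kcal/mol; this step is one of the counted; it lies within that span. As for a further step of this class, add 1.3 kcal/mol to the value in the conductor-like model of acetonitrile, and the result estimates that step's barrier in the SMD model of acetonitrile; the margin on that is 0.8 kcal/mol (so far does the span reach from its median); no error of a continuum model is in that margin, only the spread of the shift; at 0.8 kcal/mol the margin is over half of the median's 1.3 kcal/mol: the rule says which way the barrier shifts rather than how far. This step's barrier by the rule is 37.4 kcal/mol plus 1.3 kcal/mol, which is 38.7 kcal/mol; the barrier computed in the SMD model of acetonitrile is 38.5 kcal/mol; the two lie 0.2 kcal/mol apart, inside the margin; with nothing added the gap would be 1.1 kcal/mol.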